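The ring in which the bonds change has five atoms at the transition state, and the labels of the reaction as drawn pick them out: `N#CC[N:1]=[N+:3]=[N-:4].COB(OC)[C:8]#[CH:7]>>COB(OC)[c:8]1[n:4][n:3][n:1](CC#N)[cH:7]1`. Three of those atoms belong to the azide `N#CCN=[N+]=[N-]`, and two belong to the alkyne `C#CB(OC)OC`.

Walk along the azide chain. N1 carries the cyanomethyl group through its methylene carbon. N3 is the middle nitrogen, drawn with a formal plus charge, and N4 is the end nitrogen, drawn with a formal minus charge. N1 and N4 are the two ends of the chain, and these are the nitrogens that take up new bonds. On the alkyne, C7 carries the hydrogen and C8 carries the boron with its two methoxy groups. The cyano group and the methoxy groups stand outside the reacting atoms, and they reappear untouched in the product `COB(OC)[c:8]1[cH:7][n:1](CC#N)[n:3][n:4]1`. The boron keeps its two oxygens and its bond to C8. The hydrogen stays on C7, and no bond to hydrogen is made or broken.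

What has to happen can be read off by matching the labels. N1-C7 forms and N4-C8 forms, in the same step. The product is a five-membered ring of three nitrogens and two carbons, in which N3 is joined to N1 and N4, and C7 is joined to C8. The open chain of the azide and the carbon-carbon triple bond of the alkyne are gone from the drawing, and their atoms now make up that ring. C7, with its hydrogen, stands between N1 and C8, and the boron group therefore sits on the ring carbon next to N4. How high is the pass to this ring?

No structure was relaxed in a solvent: each number there rests on single points at the gas-phase geometries and is set against the gas phase; energies are electronic, at B3LYP-D3(BJ)/def2-SVP, the barrier counted from the complex of the two partners; 0.5 kcal/mol or less counts as about the same. For this ring closure the calculation gives a barrier of 16.7 kcal/mol in the gas phase. Acetonitrile raises the barrier by 0.6 kcal/mol in the conductor-like model and raises it by 0.4 kcal/mol in SMD: the second counts as about the same as in the gas phase. Toluene raises the barrier by 0.4 kcal/mol in the conductor-like model and lowers it by 0.1 kcal/mol in SMD: both count as about the same as in the gas phase. Between the two solvents in the conductor-like model the barrier differs by 0.2 kcal/mol, which counts as about the same. By charge is meant the IAO charge. The labelled atoms are N1, N3 and N4 of the azide chain and C7 and C8 of the alkyne, and at them N1-C7 and N4-C8 form while N1-N3, N3-N4 and C7-C8 become bonds of the new ring. The labelled atoms bear 0.27 e less charge, whatever its sign, at the transition state than at the reactant end of the path. In every 100 steps computed alike whose labelled atoms bear over 0.10 e less charge, signs aside, at the transition state, acetonitrile in the conductor-like model lowers the barrier in 31, raises it in 34 and leaves it about the same in 35: this step belongs to the 34 with the higher barrier; in SMD acetonitrile leaves this step's barrier about the same.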